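`[C@H:3]12C[C@H]3[C@H](CCC/C=C/C=C/c4ccccc4)[C@@H]4[C@H]3[C@H]2[C@H](C(=C[C@H:2]1[O:4][C:6](=[O:5])C)C(=O)O)C=C4`

On seeing the structures, the forecaster thought at once of the acetate on C2 and of H3 on the neighbouring carbon C3. The step in question, with its reacting atoms labelled, is `[C@H:3]12C[C@H]3[C@H](CCC/C=C/C=C/c4ccccc4)[C@@H]4[C@H]3[C@H]2[C@H](C(=C[C@H:2]1[O:4][C:6](=[O:5])C)C(=O)O)C=C4>>C[C:6](=[O:4])[OH:5].c1c(/C=C/C=C/CCC[C@@H]2[C@H]3C=C[C@H]4C(=C[CH:2]=[C:3]5[C@H]4[C@H]3[C@H]2C5)C(O)=O)cccc1`. Read left to right, the step is a loss of acetic acid from an acetate.

In the reactant, C2 and C3 are adjacent ring atoms. C2 bears the acetate through O4, and O5 is the carbonyl oxygen of that acetate, bonded to C6. C3 bears H3. C2 also bonds to a ring alkene whose far carbon carries the carboxylic acid. In the products, O5 bears the former H3 in acetic acid, and C2 and C3 are joined by a double bond. As drawn, O5-H3 forms, and O4-C2 and C3-H3 break. C2-C3 turns into a double bond, C6-O4 becomes a double bond and C6-O5 turns into a single bond.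

The forecaster reasoned that O5 would reach back through a cyclic arrangement and take H3 from C3. It expected O4-C2 to stretch ahead of the hydrogen transfer. The forecaster pictured cationic character on C2 and negative charge on the acetate. It reasoned that this charge would make O5 basic enough to pull the proton.

For the barrier, the forecaster reasoned that the allylic position of C2 would share the positive charge and bring the barrier down from that of a simple acetate. It thought the carboxylic acid on the alkene would take back part of this gain. It thought the substitution at C3 would help a little. The forecaster judged that the constraints of the fused rings would offset part of the allylic help. It concluded that the barrier would lie under that of a simple acetate.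

For O4-C2 in the transition structure it expected a far extended bond, given the allylic help to the ionic character. The proton should sit roughly in the middle between C3 and O5 and lean toward the oxygen.

The calculation now speaks to these points. Behind both geometries and energies stands a neural network potential, OrbMol v2. The potential imitates ωB97M-V with def2-TZVPD. Each electronic energy includes a correction from a small network taught on related steps at the potential's target DFT level. Barriers start from the path's first minimum, in gas-phase electronic energy. For the step as a whole the calculation finds a -0.5 kcal/mol reaction energy, from one end of the path to the other, where the products lie together as one complex. The climb itself comes out as an activation barrier of 48.2 kcal/mol. The blind guess of 41.0 kcal/mol for the barrier lies 7.2 kcal/mol under the calculated value. One starting conformer underlies the barrier.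

The Wiberg bond orders are those of GFN2-xTB. Around C6 the bonds to oxygen show a bond order of 1.42 for C6-O5 in the transition state and a bond order of 1.49 for C6-O4, and the ring bond shows a bond order of 1.34 for C2-C3.

Take the carbon-oxygen bond that breaks: the optimised structures have an O4-C2 separation of 1.44 Å at the path's start and an O4-C2 distance of 2.10 Å in the transition structure. The forecast of 2.20 Å for O4-C2 is 0.10 Å longer than the calculated value. The same bond carries a bond order of 0.23 for O4-C2.

On the carbon side of the hydrogen, the optimised structures have C3-H3 measuring 1.09 Å at the start of the path and a C3-H3 distance of 1.30 Å at the saddle. Beside these stands a bond order of 0.47 for C3-H3.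

The new bond to H3 has a bond order of 0.31 for O5-H3. Its lengths are an O5-H3 distance of 0.97 Å at the path's end and an O5-H3 distance of 1.39 Å in the transition state. The forecast of 1.27 Å for O5-H3 is 0.12 Å shorter than the calculated value. The guess that the proton would lean toward the oxygen did not hold, as H3 lies closer to C3 than to O5 at the saddle. Zero-point energy is not part of the electronic energies, and a hydrogen moves in this step.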